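`C[C:1]([CH:3]=[CH2:9])=[CH2:8].Brc1ccc(C[CH:2]=[O:6])cc1`

As drawn, the diene `[CH2:9]=[CH:3][C:1](=[CH2:8])C` carries a methyl group on C1, and its two ends are the methylene carbons C8 and C9. Its partner is an aldehyde whose carbonyl carbon C2 bears a methylene group, and that methylene carries an aryl ring: `O=CCc1ccc(Br)cc1` in the 4-bromophenyl member, `O=CCc1c(F)c(F)c(F)c(F)c1F` in the pentafluorophenyl member. The reaction as drawn for the first of these is `C[C:1]([CH:3]=[CH2:9])=[CH2:8].Brc1ccc(C[CH:2]=[O:6])cc1>>C[C:1]1=[CH:3][CH2:9][C@H:2](Cc2ccc(Br)cc2)[O:6][CH2:8]1`. Two bonds form, C9-C2 and C8-O6, and a ring of six atoms closes. In the same step C2-O6, C1-C8 and C3-C9 drop to single bonds and C3-C1 rises to a double bond. The one change lies in the aryl ring, and neither ring stands on an atom that gains a bond. Each stands on the carbon next to C2.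

The forecaster reasoned that the diene would supply the electrons. It argued that the barrier would hang on how low the empty orbital of the carbonyl lay and how much positive character C2 could sustain. The forecaster thought that five fluorine atoms would pull density from the ring, and that the ring would pull from the methylene and from C2. It expected a lower empty orbital and a more electrophilic C2, which should bring the barrier down. The forecaster judged that the one saturated carbon would attenuate the effect. It expected the pentafluorophenyl member to show the lower barrier, by a real but attenuated margin.

Here the level is ωB97M-V/def2-TZVP//B3LYP-D3(BJ)/def2-SVP in the gas phase, energies are told in electronic energy and a barrier is measured from the separated molecules, save where something else is named. The blind forecast that the pentafluorophenyl member would have the lower barrier does not hold: the barrier in electronic energy above the separated molecules at ωB97M-V/def2-TZVP//B3LYP-D3(BJ)/def2-SVP in the gas phase for the pentafluorophenyl member, 27.8 kcal/mol, is higher than that for the 4-bromophenyl member, 25.8 kcal/mol. The barrier in electronic energy above the separated molecules at ωB97M-V/def2-TZVP//B3LYP-D3(BJ)/def2-SVP in the gas phase of the pentafluorophenyl member lies 2.0 kcal/mol above that of the 4-bromophenyl member. As for the size of that difference, the blind forecast of 1.5 kcal/mol for the gap by which the pentafluorophenyl member would lie below the other, both barriers taken in electronic energy above the separated molecules at ωB97M-V/def2-TZVP//B3LYP-D3(BJ)/def2-SVP in the gas phase, came out 3.5 kcal/mol too large.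

For each member the calculation has an exo transition state whose reacting atoms form a ring of six atoms. The aryl group stands one carbon from C2. The questions at this point concern the new bond at C2, C9-C2, and then C8-O6. The bond orders are of Wiberg's kind, in the IAO basis, at B3LYP-D3(BJ)/def2-SVP. For these two bonds, the two members are about the same in the C9-C2 distance, the C8-O6 distance, the share of its change in bond order that C9-C2 has made and the share of its change in bond order that C8-O6 has made, all at the transition state.

The product end of the step comes next: the reaction energy in electronic energy between the separate, relaxed molecules of the two sides at ωB97M-V/def2-TZVP//B3LYP-D3(BJ)/def2-SVP in the gas phase for the 4-bromophenyl member, -29.4 kcal/mol, and that for the pentafluorophenyl member, -29.8 kcal/mol, are about the same. At the level used for the geometries, the barrier in electronic energy above the separated molecules at B3LYP-D3(BJ)/def2-SVP in the gas phase for the pentafluorophenyl member, 21.9 kcal/mol, is higher than that for the 4-bromophenyl member, 19.4 kcal/mol.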